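Bonds to make and break in `CC[N:8]=[N+:2]=[N-:5].COB(OC)[C:4]#[CH:1]>>CC[n:8]1[n:2][n:5][c:4](B(OC)OC)[cH:1]1`: N8-C1 and N5-C4 form, and no bond breaks outright.

The step drawn here, read from left to right, is a 1,3-dipolar cycloaddition of an azide to an alkyne.

Note to self on the partners. The azide is `CC[N:8]=[N+:2]=[N-:5]`, ethyl azide: a chain of three nitrogens, N8, N2 and N5, with the ethyl group on N8, the formal plus charge on the central N2 and the formal minus charge on the end atom N5. N8-N2 and N2-N5 are both drawn double. The alkyne is `[CH:1]#[C:4]B(OC)OC`, with a triple bond between C1 and C4. C1 carries a hydrogen. C4 carries a boron atom, and that boron holds two methoxy groups. What is new in `CC[n:8]1[cH:1][c:4](B(OC)OC)[n:5][n:2]1` is a triazole ring of five atoms with no formal charges drawn: N8, still bearing the ethyl group, is now bonded to C1 with its hydrogen, and N5 is now bonded to C4 with its boron group.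

Both barriers are electronic energies in the gas phase, counted from the complex of the two partners, on geometries from B3LYP-D3(BJ)/def2-SVP. At B3LYP/def2-SVP this step's barrier is 17.1 kcal/mol, at B3LYP-D3(BJ)/def2-SVP 16.3 kcal/mol: a move by -0.8 kcal/mol. The median move among 93 steps of its class computed alike is -1.0 kcal/mol; between -1.9 kcal/mol and +0.4 kcal/mol fall eight of ten moves: this step lies inside that span. The class's median move, -1.0 kcal/mol, is smaller than the allowance, so it is the allowance that counts; take the barrier at B3LYP/def2-SVP of a next step computed alike and add the median of its class; the barrier at B3LYP-D3(BJ)/def2-SVP should lie within 1.4 kcal/mol of that: in the class itself that held for eight of ten or more of the steps. This step's own barriers, 17.1 kcal/mol at B3LYP/def2-SVP and 16.3 kcal/mol at B3LYP-D3(BJ)/def2-SVP, differ by 0.8 kcal/mol; with the median added the sum reads 16.1 kcal/mol and misses by 0.2 kcal/mol: within the allowance. This step belongs to the 93 steps counted.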